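Let us begin at the reactant end of the path, before any bond has started to change. What do you have there? One neutral molecule, and the step as drawn, with labels on the reacting atoms, is `CS[C:10]1=[C:8](C)[C@:7]2(F)[C:3](=O)[O:6][C@H:1]1[CH:4]=[CH:9]2>>O=[C:3]=[O:6].CS[c:10]1[cH:1][cH:4][cH:9][c:7](F)[c:8]1C`. As drawn, from left to right, this step is a retro-Diels-Alder loss of carbon dioxide from the bicyclic adduct of a 2-pyrone and an alkyne.

Take the reactant apart with me. What holds the framework together? C7 and C1 are the two bridgeheads, and three bridges run between them, each of two atoms. One bridge is C8 and C10, joined by a double bond. A second is C9 and C4, also joined by a double bond. The third is C3 and O6, a cyclic ester: C3 carries a carbonyl oxygen and is bonded to C7, while O6 is bonded to C1. Any two of the bridges close a six-membered ring with the bridgeheads.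

What sits on these atoms? C7 bears a fluorine atom and no hydrogen. C1, at the other bridgehead, bears one hydrogen. Beside C7 stands C8, which bears a methyl group. Beside C1 stands C10, which bears a methylthio group, its sulfur attached straight to the ring carbon. C9 and C4 each bear one hydrogen, so the second carbon bridge carries no substituent at all.

Which bonds have to go? Two bonds break, C7-C3 and C1-O6, and these are the two bonds that tie the ester bridge to the bridgeheads. One joins carbon to carbon, the other carbon to oxygen. What leaves? C3 and O6 depart with the carbonyl oxygen, and O6-C3 rises to a double bond, which gives `O=C=O`.

And what stays? The six carbons C1, C4, C9, C7, C8 and C10 make up the ring that remains, and it comes out as a benzene ring. C7-C9, C7-C8, C4-C1 and C1-C10 gain double-bond character, and the drawn double bonds C9-C4 and C8-C10 become bonds of that benzene ring. Read round the product, `CS[c:10]1[cH:1][cH:4][cH:9][c:7](F)[c:8]1C`: C10 has the methylthio group, C8 the methyl group, C7 the fluorine atom, and C1, C4 and C9 one hydrogen each. The three substituents stand on neighbouring ring atoms, with the methyl group between the other two.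

Counted from the minimum at the reactant end of the path, the energies are electronic, at B3LYP-D3(BJ)/def2-SVP in the gas phase; how far a bond has come is measured by the share made of its change in Wiberg bond order from end to end of the path. The barrier comes to 13.7 kcal/mol, the reaction energy to -56.1 kcal/mol. The saddle point has C7-C3 at 1.76 Å (bond order 0.61) and C1-O6 at 1.91 Å (bond order 0.46). On the mean the two breaking bonds have come 39% of their way at the saddle point; the 372 steps of its class computed alike show a median of 39%, eight of ten between 36% and 41%: this step lies inside that span. Halved at the median of their reaction energies, -53.4 kcal/mol, these steps show a median of 39% at the saddle points of the more downhill half and of 39% in the other half: within a point of each other: in this class the two halves do not part; this step is of the more downhill half. Three classes, computed alike and ordered by their median reaction energies, each with that median and, behind it, the median of how far the bonds have come at its saddle points: this step's class, 372 steps: -53.4 kcal/mol, 39%; a 1,3-dipolar cycloaddition of a diazo compound to a nitrile, 61 steps: -9.4 kcal/mol, 33%; a cheletropic loss of sulfur dioxide from a 2,7-dihydrothiepine 1,1-dioxide to a hexa-1,3,5-triene whose middle double bond is cis along the chain, 106 steps: +12.3 kcal/mol, 64%. In 0 of every 100 steps of this step's class the bond that stands in C7-C3's place is further along at the saddle point than the one in C1-O6's, in 83 the other way round; in 17 the two are level or no call can be made; in this step C1-O6 is the further along. Within 3 points of the median of this step's class: there lie eight of ten or more of its steps, and so much a next step of the class has to allow for. At the more reliable ωB97M-V/def2-TZVP the median reaction energy for the cheletropic loss of sulfur dioxide from a 2,7-dihydrothiepine 1,1-dioxide to a hexa-1,3,5-triene whose middle double bond is cis along the chain would be about +22 kcal/mol in place of +12.3 kcal/mol.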